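Question: follow the cycloaddition of `C=CC[N+](=C)[O-]` and `C#CC(C)=O` to `C=CCN1CC(C(C)=O)=CO1` along its computed path, and say where the transition state lies and how high it is.

Answer. Start at the reactant end, with the two molecules still as drawn. With labels, the nitrone is `C=CC[N+:3](=[CH2:2])[O-:5]`. Its nitrogen N3 carries the formal positive charge and an allyl group, it is doubly bonded to the methylene carbon C2, and it is singly bonded to O5, which carries the formal negative charge. The alkyne is `CC(=O)[C:4]#[CH:8]`. Its triple bond joins C4, which bears the acetyl group, to the terminal carbon C8, which bears a hydrogen. The product is `C=CC[N:3]1[CH2:2][C:4](C(C)=O)=[CH:8][O:5]1`, a ring of five atoms made up of N3, C2, C4, C8 and O5.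

Comparing the two sides gives the list of changes. C2-C4 forms, and O5-C8 forms. C2-N3 drops to a single bond. The triple bond of the alkyne is drawn as a double bond in the product. The formal charges on N3 and O5 are gone in the product. The acetyl group stays on C4 and the allyl group stays on N3. At the transition state the reacting atoms form a ring of five atoms.

Three questions are open. Does the path pass through an intermediate, or does it go through in a single sweep? Where along the bond changes does the transition state lie? How high is it?

Two conventions are needed for the numbers. For the bonds, bond orders are Wiberg bond orders in the IAO basis. For the energies, what follows is electronic energy at B3LYP-D3(BJ)/def2-SVP in the gas phase wherever nothing else is named, with each barrier counted from the complex of the two partners.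

The place to look is the pair of contacts between the ends of the nitrone and the two alkyne carbons. At the start of the bond-changing stretch the computed geometry looks like this: 2% into the stretch of the path in which the bonds change, the electronic energy at B3LYP-D3(BJ)/def2-SVP in the gas phase stands at 3.3 kcal/mol above the complex of the two partners; C2-C4 is 2.77 Å long (bond order 0.05), O5-C8 is 2.35 Å long (0.11).

On the shape of the profile, the path runs in one stage.

As for the top of the profile, the transition state lies at 36% of the stretch of the path in which the bonds change. In the calculation, judged by how far the bond changes have come, the transition state is early. The two contacts are again what to look at there: 36% into the stretch of the path in which the bonds change, the electronic energy at B3LYP-D3(BJ)/def2-SVP in the gas phase stands at 10.2 kcal/mol above the complex of the two partners; C2-C4 is 2.33 Å long (bond order 0.27), O5-C8 is 1.92 Å long (0.42).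

The height of the climb comes out as a barrier of 10.2 kcal/mol in electronic energy above the complex of the two partners at B3LYP-D3(BJ)/def2-SVP in the gas phase. A single-point energy on the same geometries yields a barrier of 12.9 kcal/mol in electronic energy above the complex of the two partners at ωB97M-V/def2-TZVP//B3LYP-D3(BJ)/def2-SVP in the gas phase.

How do the two new bonds progress along the stretch? The computed bond orders show that C2-C4 reaches half of its change at 52% of the stretch of the path in which the bonds change, and that O5-C8 reaches half of its change at 46% of that stretch.

What remains is the product end, where the five-membered ring of the drawn product is to be checked through its two new links: 99% into the stretch of the path in which the bonds change, the electronic energy at B3LYP-D3(BJ)/def2-SVP in the gas phase stands at 37.2 kcal/mol below the complex of the two partners; C2-C4 is 1.52 Å long (bond order 0.96), O5-C8 is 1.37 Å long (1.06).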